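Which groups sit on the atoms that react? The reaction as drawn is `O=[C:1]1[CH2:4][CH2:3][N:6]1c1ccc(C(F)(F)F)cc1>>O=[C:1]=[N:6]c1ccc(C(F)(F)F)cc1.[CH2:4]=[CH2:3]`. As drawn, from left to right, this step is a [2+2] cycloreversion of a beta-lactam to an alkene and an isocyanate.

What does each of these atoms carry in the reactant? N6 carries a phenyl ring, and that phenyl ring bears a trifluoromethyl group para to N6. C1 is a carbonyl carbon, with a double bond to oxygen and single bonds to N6 and C4. C3 and C4 are methylene groups, each with two hydrogens and no substituent.

How are these atoms linked to one another? C1, C4, C3 and N6 make up a single four-membered ring, whose four edges are C4-C1, C4-C3, C3-N6 and N6-C1. N6 has three bonds to carbon: two inside this ring, to C1 and C3, and one outside it, to the phenyl ring.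

Which bonds of the ring are cut? C4-C1 breaks, and C3-N6 breaks. These two are opposite edges of the ring and share no atom. Each of the four ring atoms therefore has one of its ring bonds cut.

What becomes of the other two edges? C4-C3 rises to a double bond, and N6-C1 rises to a double bond. Each of these two bonds joins the same pair of atoms on both sides of the arrow. The bond from C1 to oxygen stands as a double bond on both sides.

What is new on the right of the arrow? Two separate molecules stand there in place of the ring. One is the isocyanate `O=[C:1]=[N:6]c1ccc(C(F)(F)F)cc1`, in which C1 now bears two double bonds, one to oxygen and one to N6. The other is ethene `C=C`, with its two hydrogens on each carbon.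

B3LYP-D3(BJ)/def2-SVP for energies, geometries and harmonic frequencies alike, an ideal gas at 298.15 K and 1 atm; in this class one molecule passes through the saddle point, and barriers count from the reactant at its lowest located minimum. The Gibbs free energy of activation is the electronic barrier plus the changes in zero-point energy and thermal enthalpy, plus the entropy term, which is minus the temperature times the change in entropy. The barrier goes from 58.2 kcal/mol in electronic energy to 55.2 kcal/mol in free energy: by -3.0 kcal/mol. One molecule keeps its translation and nearly all its rotation: the entropy term alone comes to -0.1 kcal/mol. Over 43 counted reactions of the class: a median of -3.8 kcal/mol, -4.8 kcal/mol to -2.3 kcal/mol for four in five; here it lies inside that range. For a further reaction of the class: its electronic barrier less 3.8 kcal/mol, margin 1.5 kcal/mol: enough in at least four of five counted reactions. What the median correction gives here, 54.4 kcal/mol, misses the computed 55.2 kcal/mol by 0.8 kcal/mol: inside the margin.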